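Which bonds have to be made and broken in `CC(C)(C)[C:2](=[O:8])[N-:3][N+:7]#[C:6]c1ccoc1>>CC(C)(C)[c:2]1[o:8][c:6](-c2ccoc2)[n:7][n:3]1`? Reading the labels, C6-O8 is the one new bond, and the drawing shows no bond that breaks outright. The rest is a reshuffling within the chain: C2-O8 drops to a single bond and N3-C2 gains double-bond character, while C6-N7, drawn as a triple bond on the left, ends up as a bond of the new ring. The formal charges on N3 and N7 are gone on the right. The product is a neutral five-membered ring that carries the tert-butyl group and the furan ring.

The step drawn here, read from left to right, is a ring closure of an N-acyl nitrile imine to a 1,3,4-oxadiazole.

What has to be known before any number can be trusted? Where the geometries come from, for a start: the saddle point and the minima on both sides were optimised at B3LYP-D3(BJ)/def2-SVP, and every other level here is a single point on those geometries. That leaves the open questions. How high is the barrier at the geometry's own level, what does the reaction energy come to, and what becomes of each number at the other levels?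

What follows is electronic energy at B3LYP-D3(BJ)/def2-SVP in the gas phase, with each barrier counted from the reactant at its lowest located minimum, wherever nothing else is named. The saddle point stands at a barrier that comes to 6.6 kcal/mol above the reactant at its lowest located minimum, in electronic energy at B3LYP-D3(BJ)/def2-SVP in the gas phase. The path ends with a -32.9 kcal/mol reaction energy between the reactant and the product, each at its lowest located minimum, in electronic energy at B3LYP-D3(BJ)/def2-SVP in the gas phase.

A sceptic asks next what another level says of the same saddle point. Two of the remaining levels differ in basis set alone, so take those two in turn. The first assigns the step a barrier that comes to 5.7 kcal/mol above the reactant at its lowest located minimum, in electronic energy at ωB97X-D/6-311+G(d,p)//B3LYP-D3(BJ)/def2-SVP in the gas phase. And the far end of the path? There the calculation has a -39.2 kcal/mol reaction energy between the reactant and the product, each at its lowest located minimum, in electronic energy at ωB97X-D/6-311+G(d,p)//B3LYP-D3(BJ)/def2-SVP in the gas phase. What is the shift against the geometry's own level? With B3LYP-D3(BJ)/def2-SVP as the reference, ωB97X-D/6-311+G(d,p)//B3LYP-D3(BJ)/def2-SVP moves the barrier, counted from the reactant at its lowest located minimum, by no more than 0.9 kcal/mol, in electronic energy in the gas phase: the two values count as about the same.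

Now the second basis set. This single point assigns the step a barrier that comes to 6.3 kcal/mol above the reactant at its lowest located minimum, in electronic energy at ωB97X-D/def2-TZVP//B3LYP-D3(BJ)/def2-SVP in the gas phase. The end of the path comes out with a -39.7 kcal/mol reaction energy between the reactant and the product, each at its lowest located minimum, in electronic energy at ωB97X-D/def2-TZVP//B3LYP-D3(BJ)/def2-SVP in the gas phase. The same question applies to the shift. With B3LYP-D3(BJ)/def2-SVP as the reference, ωB97X-D/def2-TZVP//B3LYP-D3(BJ)/def2-SVP moves the barrier, counted from the reactant at its lowest located minimum, by no more than 0.3 kcal/mol, in electronic energy in the gas phase: the two values count as about the same.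

One level remains, and it carries another name. Its single point assigns the step a barrier that comes to 4.4 kcal/mol above the reactant at its lowest located minimum, in electronic energy at ωB97M-V/def2-TZVP//B3LYP-D3(BJ)/def2-SVP in the gas phase. For the end of the path it has a -43.1 kcal/mol reaction energy between the reactant and the product, each at its lowest located minimum, in electronic energy at ωB97M-V/def2-TZVP//B3LYP-D3(BJ)/def2-SVP in the gas phase. Once more, what is the shift? With B3LYP-D3(BJ)/def2-SVP as the reference, ωB97M-V/def2-TZVP//B3LYP-D3(BJ)/def2-SVP gives a barrier, counted from the reactant at its lowest located minimum, that is 2.2 kcal/mol lower, in electronic energy in the gas phase.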